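`CO[C:6](C)=[C:2]=O.COC(C)=[C:4]=[O:8]`

What sits on the reacting atoms? In one ketene, C6 carries a methoxy group and a methyl group and is double-bonded to C2; in the other, the carbon next to C4 carries the same two groups, and C4 is double-bonded to O8: `CO[C:6](C)=[C:2]=O.COC(C)=[C:4]=[O:8]>>CO/C(C)=[C:4]1/[C@@:6](C)(OC)[C:2](=O)[O:8]1`. As drawn, from left to right, this step is a [2+2] cycloaddition of two ketenes to a 4-alkylidene beta-lactone (the diketene type). Which bonds must change? C6-C4 forms, C2-O8 forms, C6-C2 drops to a single bond and C4-O8 drops to a single bond. The drawn product has a four-membered ring.

What height should such a step have? From these structures the forecaster mistakenly expected the methoxy group, whose π donation in fact enriches the far carbon C2, to make C6 a better nucleophile, which on that view should ease the carbon-carbon bond formation. It reasoned that C4 should be less electrophilic because its neighbouring carbon bears a donor. The forecaster argued that the quaternary centre at C6 and the four-membered ring should push the barrier above that of an unsubstituted pair. It assumed that such dimerisations would be slow to begin with and that substitution would add somewhat to that. For the reaction energy, the forecaster reasoned that the trade of two cumulated double bonds for two single bonds, a ring and a conjugated enol ether would be clearly downhill. It expected the ring and the quaternary centre to eat into that gain.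

Any number needs its terms first: barriers are counted from the separated molecules; unless something else is named they are given in electronic energy, in the gas phase, at ωB97M-V/def2-TZVP//B3LYP-D3(BJ)/def2-SVP. How high, then, is the saddle point? The calculation finds a barrier in electronic energy above the separated molecules at ωB97M-V/def2-TZVP//B3LYP-D3(BJ)/def2-SVP in the gas phase that comes to 11.5 kcal/mol. On that height, the blind forecast of 33.0 kcal/mol for the barrier in electronic energy above the separated molecules at ωB97M-V/def2-TZVP//B3LYP-D3(BJ)/def2-SVP in the gas phase lies 21.5 kcal/mol over the calculated value.

Is the bare electronic energy enough? Zero-point energy is the first thing to ask about. The step then has a barrier in electronic energy with zero-point energy above the separated molecules at ωB97M-V/def2-TZVP//B3LYP-D3(BJ)/def2-SVP in the gas phase that comes to 12.8 kcal/mol. And enthalpy? Here the saddle point stands at a barrier in enthalpy above the separated molecules at ωB97M-V/def2-TZVP//B3LYP-D3(BJ)/def2-SVP in the gas phase that comes to 12.0 kcal/mol. What of free energy? The step now shows a barrier in free energy (harmonic, 1 atm) above the separated molecules at ωB97M-V/def2-TZVP//B3LYP-D3(BJ)/def2-SVP in the gas phase that comes to 26.5 kcal/mol. That number leans on how the soft vibrations are treated. The treatment of low modes after Grimme gives each vibration an entropy between that of a harmonic oscillator and that of a free rotor, closer to the rotor the softer the vibration, while zero-point energy and enthalpy stay harmonic. With it the step has a barrier in free energy (low modes after Grimme, 1 atm) above the separated molecules at ωB97M-V/def2-TZVP//B3LYP-D3(BJ)/def2-SVP in the gas phase that comes to 26.9 kcal/mol. The standard state is still open. Its change brings a barrier in free energy (harmonic, 1 M) above the separated molecules at ωB97M-V/def2-TZVP//B3LYP-D3(BJ)/def2-SVP in the gas phase that comes to 24.6 kcal/mol. Beside it stands a barrier in free energy (low modes after Grimme, 1 M) above the separated molecules at ωB97M-V/def2-TZVP//B3LYP-D3(BJ)/def2-SVP in the gas phase that comes to 25.0 kcal/mol.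

From where should the count begin? The two partners can first come to rest in one minimum. From that minimum the calculation has a barrier in electronic energy above the complex of the two partners at ωB97M-V/def2-TZVP//B3LYP-D3(BJ)/def2-SVP in the gas phase that comes to 17.3 kcal/mol. Next to it comes a barrier in free energy (low modes after Grimme, 1 atm) above the complex of the two partners at ωB97M-V/def2-TZVP//B3LYP-D3(BJ)/def2-SVP in the gas phase that comes to 19.1 kcal/mol.

Where does the step lead? The computed result is a reaction energy in electronic energy between the separate, relaxed molecules of the two sides at ωB97M-V/def2-TZVP//B3LYP-D3(BJ)/def2-SVP in the gas phase that comes to -53.8 kcal/mol. The blind forecast of -18.0 kcal/mol for the reaction energy in electronic energy between the separate, relaxed molecules of the two sides at ωB97M-V/def2-TZVP//B3LYP-D3(BJ)/def2-SVP in the gas phase lies 35.8 kcal/mol over the calculated value. For the path itself, the optimised structures give a reaction energy in electronic energy between the minima at the two ends of the path at ωB97M-V/def2-TZVP//B3LYP-D3(BJ)/def2-SVP in the gas phase that comes to -48.0 kcal/mol.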